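On seeing the structures, the forecaster thought of a shift of the cyano group alone, with every other atom keeping its neighbours. The forecaster pictured the cyano carbon as a bridge, bound in part to the carbon it leaves and to the nitrogen that takes it up. The forecaster judged such a shift to be costly, and it reasoned that a cyano carbon should be poorly suited to bridging two centres. The forecaster argued that a strong carbon-carbon bond would have to be given up while the nitrogen would only begin to accept the group. Some relief was expected from the hydroxyl group, whose oxygen lone pair should feed the emerging double bond. The forecaster thought that the terminal amino group would make the nitrogen a keener partner for the cyano carbon. Without acid or base to help, the barrier should nonetheless stand above that of an ordinary proton transfer or ring closure, the forecaster concluded. For the geometry, the forecaster reasoned that a bridged shift should be close to symmetric in its two bonds to the migrating carbon. The breaking bond should be stretched and the forming bond should be a little longer than it, so the forecaster expected a central transition state.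

The drawn structures give the following. The reactant is `C/[C:1](=[N:7]/N)[C@@H:8](O)[C:2]#N` and the product is `C/[C:1]([N:7](N)[C:2]#N)=[CH:8]/O`. In the reactant the cyano carbon C2 is bonded to C8, which also bears the hydroxyl group, and C1 is doubly bonded to N7. Between reactant and product N7-C2 forms and C8-C2 breaks. C8-C1 rises to a double bond, and C1-N7 drops to a single bond. The reacting atoms C1, N7, C2 and C8 make up a ring of four atoms at the transition state.

For the geometry of that ring, the calculation gives lengths of 1.46 Å for N7-C2 and 1.93 Å for C8-C2 at the transition state. How much bonding these distances carry needs a definition: charges are IAO charges and bond orders are Wiberg bond orders in the IAO basis, at B3LYP-D3(BJ)/def2-SVP on the data set's geometries. With it the calculation gives a bond order of 0.90 for N7-C2 at the transition state and a bond order of 0.46 for C8-C2. On how much of its change each has made: N7-C2 has made 83% of its change in bond order, and C8-C2 has made 55% of its change in bond order. At the transition state, N7-C2 is further along than C8-C2. For the pair as a whole, on average the two forming and breaking bonds stand at 69% of their change in bond order at the transition state. The two framework bonds show a bond order of 1.19 for C8-C1 and a bond order of 1.41 for C1-N7. The charges at the migrating carbon and at its two partners come out as a charge of 0.11 e on C2, a charge of -0.07 e on C8 and a charge of 0.02 e on N7.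

The energies need their convention: the level is B3LYP-D3/TZVP in the gas phase and the energies are given in electronic energy, unless something else is named; a barrier is counted from the reactant as the data set optimised it on its own. The energies are the RGD1 data set's own, at B3LYP-D3/TZVP; the set assigned the saddle point to this reaction with a trained classifier and reports no path followed from it at a DFT level; bond orders and charges are ours, at B3LYP-D3(BJ)/def2-SVP on the data set's geometries. For the forward step the calculation gives a 70.3 kcal/mol barrier in electronic energy at B3LYP-D3/TZVP in the gas phase (above the reactant as the data set optimised it on its own). The balance between the two sides is a reaction energy of 17.7 kcal/mol in electronic energy at B3LYP-D3/TZVP in the gas phase (between the molecules of the two sides, each as the data set optimised it on its own). For the back reaction the calculation gives a 52.5 kcal/mol reverse barrier in electronic energy at B3LYP-D3/TZVP in the gas phase (above the product as the data set optimised it on its own).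

The verdicts can now be taken item by item. On the barrier: the blind forecast of 40.0 kcal/mol for the barrier in electronic energy at B3LYP-D3/TZVP in the gas phase (above the reactant as the data set optimised it on its own) was 30.3 kcal/mol too low. On the breaking bond: the blind forecast of 1.98 Å for C8-C2 at the transition state was 0.05 Å too long, which counts as a hit. On the forming bond: the forecast of 2.02 Å for N7-C2 was 0.56 Å too long. On the position of the saddle point: the blind forecast that the transition state would be central does not hold: the transition state is late.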